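`C[N-:5][N+:7]#[C:9]C(F)(F)F.C1CC1[CH:2]=[CH2:6]`

Five atoms make up the ring in which everything happens: N5, N7 and C9 from one partner, C6 and C2 from the other. The three-atom partner is `C[N-:5][N+:7]#[C:9]C(F)(F)F`. Its N5 carries a methyl group and a formal negative charge, N7 in the middle carries the formal positive charge, and C9 at the other end bears the trifluoromethyl group. The two-atom partner is `C1CC1[CH:2]=[CH2:6]`, a vinyl group on a cyclopropane, with C6 as the free methylene end and C2 as the carbon that holds the three-membered ring. The product is `C[N:5]1[N:7]=[C:9](C(F)(F)F)[CH2:6][C@H:2]1C1CC1`.

Reading the drawn structures side by side, two bonds form. C9-C6 forms between the carbon end of the three-atom unit and the methylene end of the alkene. N5-C2 forms between the methylated nitrogen and the carbon that carries the cyclopropyl group. Within the alkene, C6-C2 drops to a single bond. The triple bond C9-N7 is drawn as a double bond in the product. The cyclopropane, the methyl group and the trifluoromethyl group are drawn the same on both sides of the arrow.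

That leaves three things open for anyone planning around this ring closure. How high is the climb? Where on the path does the top sit? And do the two new bonds close in step, or one after the other?

Two conventions are needed to follow the path. For the bonds, by bond order is meant the Wiberg bond order in the IAO basis, by charge the IAO charge. For the energies, unless something else is named, an energy here is an electronic energy at B3LYP-D3(BJ)/def2-SVP in the gas phase, and a barrier is counted from the complex of the two partners.

The place to look at is the top of the climb, with an eye on the two gaps that have to close. In the calculation, the transition state comes at 20% of the stretch of the path in which the bonds change. At that spot, 20% into the stretch of the path in which the bonds change, the electronic energy at B3LYP-D3(BJ)/def2-SVP in the gas phase stands at 7.7 kcal/mol above the complex of the two partners; C9-C6 is 2.16 Å long (bond order 0.31), N5-C2 is 2.79 Å long (0.13). The height of the climb comes out as a barrier of 7.7 kcal/mol in electronic energy above the complex of the two partners at B3LYP-D3(BJ)/def2-SVP in the gas phase. A single-point energy on the same geometry gives a barrier of 10.5 kcal/mol in electronic energy above the complex of the two partners at ωB97M-V/def2-TZVP//B3LYP-D3(BJ)/def2-SVP in the gas phase.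

Now the question of sequence. As for the two new bonds, along the path N5-C2 lags behind C9-C6. On the shape of the route, the path runs in two stages through a single transition state, with no minimum between them.

What remains is the product end of the path, and the thing to watch there is again the pair of new bonds, the nitrogen-carbon one above all. At the far end, 99% into the stretch of the path in which the bonds change, the electronic energy at B3LYP-D3(BJ)/def2-SVP in the gas phase stands at 39.9 kcal/mol below the complex of the two partners; C9-C6 is 1.52 Å long (bond order 0.98), N5-C2 is 1.65 Å long (0.86).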